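How high is the barrier of this step, and is there just one number for it?

Take the reaction as drawn: `C=C[N:9]=[N+:8]=[N-:7].CC(C)(C)O/[CH:2]=[CH:3]/C>>C=C[N:9]1[N:8]=[N:7][C@H:3](C)[C@H:2]1OC(C)(C)C`. N9-C2 and N7-C3 are the two new bonds. N9-N8 and C2-C3 each drop to a single bond. N9 carries the ethenyl group, C2 the tert-butoxy group and C3 a methyl group, and the product `C=C[N:9]1[N:8]=[N:7][C@H:3](C)[C@H:2]1OC(C)(C)C` holds a ring of five atoms: N9, N8, N7, C3 and C2. As drawn, from left to right, this step is a 1,3-dipolar cycloaddition of an azide to an alkene.

How high does the energy climb between the separated molecules and the saddle point? Does that height stay put when the kind of energy changes? And what happens to it when the level of theory or the medium changes?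

Let us fix one reference for the answers: unless something else is named, barriers are counted from the separated molecules and given in electronic energy, in the gas phase, at ωB97M-V/def2-TZVP//B3LYP-D3(BJ)/def2-SVP. The saddle point then carries a 21.0 kcal/mol barrier at ωB97M-V/def2-TZVP//B3LYP-D3(BJ)/def2-SVP in the gas phase, in electronic energy, above the separated molecules.

Now go through the kinds of energy, one at a time, with the same saddle point. Zero-point energy is the next term, and with it the step has a 22.5 kcal/mol barrier at ωB97M-V/def2-TZVP//B3LYP-D3(BJ)/def2-SVP in the gas phase, in electronic energy with zero-point energy, above the separated molecules. Enthalpy comes next, with a 21.8 kcal/mol barrier at ωB97M-V/def2-TZVP//B3LYP-D3(BJ)/def2-SVP in the gas phase, in enthalpy, above the separated molecules.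

The free energy of activation is the difference in Gibbs free energy between the saddle point and the separated molecules, at a chosen temperature and standard state. For this step the calculation finds a 36.4 kcal/mol barrier at ωB97M-V/def2-TZVP//B3LYP-D3(BJ)/def2-SVP in the gas phase, in free energy (harmonic, 1 atm), above the separated molecules. The treatment of the low modes comes next, with a 36.6 kcal/mol barrier at ωB97M-V/def2-TZVP//B3LYP-D3(BJ)/def2-SVP in the gas phase, in free energy (low modes after Grimme, 1 atm), above the separated molecules. Then the standard state changes, and the harmonic treatment gives a 34.5 kcal/mol barrier at ωB97M-V/def2-TZVP//B3LYP-D3(BJ)/def2-SVP in the gas phase, in free energy (harmonic, 1 M), above the separated molecules. The low-mode treatment at that standard state gives a 34.7 kcal/mol barrier at ωB97M-V/def2-TZVP//B3LYP-D3(BJ)/def2-SVP in the gas phase, in free energy (low modes after Grimme, 1 M), above the separated molecules.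

Now hold the geometries fixed and vary only the level. With the saddle point and the minima on both sides kept as optimised at B3LYP-D3(BJ)/def2-SVP, the barrier in electronic energy above the separated molecules in the gas phase comes to 13.0 kcal/mol at B3LYP-D3(BJ)/def2-SVP, 11.3 kcal/mol at B3LYP-D3(BJ)/6-31G(d), 19.4 kcal/mol at M06-2X/6-311+G(d,p), 22.2 kcal/mol at ωB97X-D/def2-TZVP and 21.0 kcal/mol at ωB97M-V/def2-TZVP. Each of these can be read against the level of the geometries. Taking them one by one, in electronic energy in the gas phase, the change from B3LYP-D3(BJ)/def2-SVP to B3LYP-D3(BJ)/6-31G(d)//B3LYP-D3(BJ)/def2-SVP lowers the barrier, counted from the separated molecules, by 1.7 kcal/mol. Next, in electronic energy in the gas phase, the change from B3LYP-D3(BJ)/def2-SVP to M06-2X/6-311+G(d,p)//B3LYP-D3(BJ)/def2-SVP raises the barrier, counted from the separated molecules, by 6.4 kcal/mol. Then, in electronic energy in the gas phase, the change from B3LYP-D3(BJ)/def2-SVP to ωB97X-D/def2-TZVP//B3LYP-D3(BJ)/def2-SVP raises the barrier, counted from the separated molecules, by 9.2 kcal/mol.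

Last comes the medium, with two solvents and two continuum models for each. At B3LYP-D3(BJ)/def2-SVP, in electronic energy, a conductor-like polarizable continuum model of acetonitrile in place of the gas phase raises the barrier, counted from the separated molecules, by 1.5 kcal/mol. With the second model, at B3LYP-D3(BJ)/def2-SVP, in electronic energy, the SMD (solvation model based on density) continuum model of acetonitrile in place of the gas phase moves the barrier, counted from the separated molecules, by 0.3 kcal/mol: the two values count as about the same. Turning to the other solvent, at B3LYP-D3(BJ)/def2-SVP, in electronic energy, a conductor-like polarizable continuum model of toluene in place of the gas phase moves the barrier, counted from the separated molecules, by 0.9 kcal/mol: the two values count as about the same. With its second model, at B3LYP-D3(BJ)/def2-SVP, in electronic energy, the SMD (solvation model based on density) continuum model of toluene in place of the gas phase moves the barrier, counted from the separated molecules, by 0.8 kcal/mol: the two values count as about the same.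

Where does the step lead? The step has a -28.4 kcal/mol reaction energy at ωB97M-V/def2-TZVP//B3LYP-D3(BJ)/def2-SVP in the gas phase, in electronic energy, between the minima at the two ends of the path. The geometry's own level gives a -23.5 kcal/mol reaction energy at B3LYP-D3(BJ)/def2-SVP in the gas phase, in electronic energy, between the minima at the two ends of the path.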